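Looking at `Br[C:9]([CH:3]=[CH2:1])=[CH2:4].O=C1C[C:2](=[CH2:6])C(=O)O1>>O=C1C[C@:2]2(C(=O)O1)[CH2:4][C:9](Br)=[CH:3][CH2:1][CH2:6]2`, the bonds to make are C1-C6 and C4-C2, and no bond breaks outright. The bromine-bearing molecule is an open-chain diene. C1 and C4 are its two methylene ends, and C3 and C9 are its inner carbons. Bromine sits on C9, right next to the end carbon C4, while C3 carries one hydrogen and links to the other end, C1. The partner is itaconic anhydride, a five-membered ring holding two carbonyl groups joined through the ring oxygen. Its alkene carbon C2 is a ring atom, and the methylene carbon C6 is double-bonded to it outside the ring. C2 has one carbonyl carbon as a direct neighbour on one side and a ring methylene carbon on the other. As the new bonds close, C1-C3, C9-C4 and C6-C2 each drop to a single bond, and C3-C9 rises to a double bond. What is new in the product is a six-membered carbon ring, and C2 is now a quaternary carbon shared with the anhydride ring.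

This reaction's class has a card (a summary in numbers, counted over reactions of one class), which rests on 50 reactions of our own computing; each is, as drawn, a Diels-Alder reaction; they all pair itaconic anhydride or a monosubstituted alkene with a 1-substituted or 2-substituted open-chain diene, or a 1,1-disubstituted alkene with a 2-substituted one; of each the card counts the path that puts the dienophile's carbonyl group on its double bond exo (away from the diene's inner carbons) and places the carbon that bears it 1,3 to the diene's substituted carbon on the new ring. Energies are electronic energies at ωB97M-V/def2-TZVP//B3LYP-D3(BJ)/def2-SVP in the gas phase; a barrier counts from the separated molecules. With 16.7 kcal/mol as their median, eight of ten of the card's barriers fall between 15.3 kcal/mol and 22.0 kcal/mol. The card checks itself: one member is left out and estimated by the median of the rest, and so each in turn; the mean miss is 2.0 kcal/mol, and for 72% of the members the estimate comes within two kcal/mol. The estimate for this reaction is 16.7 kcal/mol: the median of the members beside it. 16.6 kcal/mol is the barrier from this reaction's own calculation. The range of eight in ten of the card's barriers has this one inside it. By 0.1 kcal/mol the estimate is too high: a miss smaller than the card's mean error, 2.0 kcal/mol. The two forming bonds go by length on the card: the shorter of each reaction with the shorter ones, the longer with the longer; at the saddle point, eight of ten of the card's reactions show the shorter forming bond (C1-C6 here) at 2.05 Å to 2.13 Å; estimate 2.10 Å, calculation 2.10 Å; eight of ten of the card's reactions show the longer forming bond (C4-C2 here) at 2.39 Å to 2.50 Å; estimate 2.45 Å, calculation 2.47 Å.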